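`C/[CH:2]=[C:3](/O)[CH:8]=[C:7]=O`

A methyl group sits on one reacting carbon, C2, a hydroxyl group sits on its neighbour C3, and C7 carries a doubly bonded oxygen: `C/[CH:2]=[C:3](/O)[CH:8]=[C:7]=O>>C[C@H:2]1[C:7](=O)[CH:8]=[C:3]1O`. The bonds that change in this step: a carbon-carbon bond forms, a carbon-carbon single bond becomes a double bond and two carbon-carbon double bonds become single bonds; the members of its class, steps that start from one molecule, drawn from a public data set and recomputed here, share this pattern. In the steps of one class the same bonds change and the same ones share an atom; the members have at most 10 non-hydrogen atoms.

The reactant is an open chain of four reacting carbons, C2, C3, C8 and C7, and it ends in a ketene: C8 and C7 are joined by a double bond, and C7 holds its oxygen by a second double bond. C2 bears the methyl group and one hydrogen, and C8 bears one hydrogen. As drawn, the methyl group on C2 and the hydroxyl group on C3 stand on opposite sides of the C3-C2 double bond. The two ends of the chain, C2 and C7, are the atoms that meet: C2-C7 forms. C3-C2 drops to a single bond, C8-C7 drops to a single bond, and C3-C8 rises to a double bond. The product is a cyclobutenone, with a new four-membered ring of carbon atoms: C7 is now a ring ketone carbon, C2 is a saturated stereocentre bearing methyl and hydrogen, and C3 is an enol carbon bearing hydroxyl.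

On geometries from B3LYP-D3(BJ)/def2-SVP throughout: electronic energies in the gas phase, with barriers from the minimum at the reactant end of the path. Between M06-2X/def2-TZVP and ωB97M-V/def2-TZVP this step's barrier moves by -1.4 kcal/mol: from 25.1 kcal/mol to 23.7 kcal/mol. Among the 388 steps of its class computed alike the median move is -1.5 kcal/mol; between -1.9 kcal/mol and -1.1 kcal/mol lie eight of ten: this step lies inside that span. For a next step computed alike expect the barrier at ωB97M-V/def2-TZVP within 0.4 kcal/mol of its barrier at M06-2X/def2-TZVP plus the class's median: it held in eight of ten or more of these steps. This step's own two misses: 1.4 kcal/mol with nothing added, 0.1 kcal/mol with the median added (23.6 kcal/mol against 23.7 kcal/mol); the second is within the allowance. This step is itself among the 388 steps counted.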